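Picture what the forecaster had in front of it: two reactants, `C[C:1](N)=[O:4]` and `C=[C:7](C)[CH2:8][NH2:3]`, two products, `[NH:3]=[CH2:8]` and `C=[C:7](C)[C:1](C)(N)[OH:4]`, and the list of bonds that change. It had no geometry of the saddle point and no energy. What do the drawings alone tell you? C7-C1 forms and H3-O4 forms. C8-C7 breaks and N3-H3 breaks. The six reacting atoms H3, N3, C8, C7, C1 and O4 make up a ring at the transition state.

How did the reasoning go on from there? The forecaster reasoned that C7 is a vinylic carbon that would have to be handed from C8 to C1 through its sigma framework alone. It reasoned that the double bond next to C7 could give no allylic help. The forecaster thought that cutting C8-C7 would put vinyl anion character on C7. The forecaster judged the amide carbonyl to be a weak electrophile. It reasoned that the two products should lie above the reactants. From all this a very high barrier was expected.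

And the hydrogen? The forecaster argued that a proton on O4 would make C1 a stronger electrophile, and that N3 would then be able to push C7 out. The forecaster therefore expected H3 to sit close to O4 at the saddle point, with N3-H3 stretched. The forecaster concluded from that advanced transfer and from the expected energy of the products that the transition state would be late.

The RGD1 data set gives the saddle point and the energies: electronic energies at B3LYP-D3/TZVP in the gas phase, each side as the set optimised it, each molecule on its own. Ours, on the set's geometries, are the bond orders (Wiberg, IAO basis) and the IAO charges, at B3LYP-D3(BJ)/def2-SVP. The set assigned the saddle point to this reaction with a trained classifier, and it reports no path followed from it at a DFT level.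

Take the hydrogen and its two bonds. The optimised saddle point has H3-O4 at 1.59 Å at the transition state. On that length, the forecast of 1.10 Å for H3-O4 came out 0.49 Å too short. What about the bond H3 has in the reactant? You find N3-H3 at 1.06 Å at the transition state. The forecast of 1.50 Å for N3-H3 came out 0.44 Å too long.

Now look at the carbon skeleton, where the structure shows C7-C1 at 1.85 Å and C8-C7 at 2.06 Å. How far has each of the four bonds come? For the two carbon-carbon bonds, C7-C1 stands at 63% of its change in bond order, and C8-C7 stands at 59% of its change in bond order. For the two bonds to hydrogen, H3-O4 stands at 20% of its change in bond order, and N3-H3 stands at 22% of its change in bond order. At the transition state, H3-O4 is less advanced than C7-C1, and C8-C7 is further along than N3-H3 at the transition state. On average the four forming and breaking bonds stand at 41% of their change in bond order at the transition state. As to where the saddle point stands between the two sides, the blind forecast that the transition state would be late does not hold: the transition state is central.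

That leaves the energies. Between reactants and products the data set has a 29.6 kcal/mol reaction energy. For the way back you read a reverse barrier of 37.2 kcal/mol above the separate products. How high is the forward climb? The calculation gives a barrier above the separate reactants that comes to 66.8 kcal/mol. Set against this number, the blind forecast of 80.0 kcal/mol for the barrier came out 13.2 kcal/mol too high.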